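`CC(=O)/[CH:7]=[N+:3](/C)[O-:2].CC(=O)O[CH:1]=[CH2:5]>>CC(=O)O[C@@H:1]1[O:2][N:3](C)[C@@H:7](C(C)=O)[CH2:5]1`

`CC(=O)/[CH:7]=[N+:3](/C)[O-:2].N#CC[CH:1]=[CH2:5]>>CC(=O)[C@@H:7]1[N:3](C)[O:2][C@@H:1](CC#N)[CH2:5]1`

The pair shown is made of two reactions of a single class: from left to right as drawn, a 1,3-dipolar cycloaddition of a nitrone to an alkene each time.

A single group separates the two reactions: the acetoxy member has an acetoxy group on C1, and the cyanomethyl member has a cyanomethyl group on that atom. On the left-hand side of each reaction stand two separate molecules. One is the same nitrone in both members, with the double bond C7-N3, a positive formal charge on N3, a negative formal charge on O2 and an acetyl group on C7. The other is an alkene with the double bond C5-C1, a methylene end at C5 and the varied group at C1. On the right-hand side of each reaction stands one molecule, built around a five-membered ring of the atoms C1, O2, N3, C7 and C5. In both members, C7-C5 and O2-C1 are new bonds. C7-N3 drops to a single bond, C5-C1 drops to a single bond, and the formal charges on N3 and O2 are gone. On both sides the varied group sits directly on C1, an atom whose bonds change. The acetoxy group is attached there through an oxygen atom, the cyanomethyl group through its methylene carbon, which carries the cyano group.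

The reaction energies compared are electronic ones, for the gas phase; the structures of reactants and products were optimised once, at B3LYP-D3(BJ)/def2-SVP, and both levels use them; lower means more negative or less positive, and a lower member is named only where the two differ by more than 1.0 kcal/mol; a reaction energy is, for both members, the difference between the separate, relaxed molecules of the two sides, left-hand side subtracted from right-hand side.

The acetoxy member has a reaction energy of -33.2 kcal/mol at B3LYP-D3(BJ)/def2-SVP, the cyanomethyl member one of -30.3 kcal/mol: a difference of 2.9 kcal/mol, and the acetoxy member lies lower.

Taken at B3LYP-D3(BJ)/def2-TZVP, the reaction energy is -26.2 kcal/mol in the acetoxy member's case and -23.5 kcal/mol in the cyanomethyl member's: a difference of 2.7 kcal/mol, and the acetoxy member lies lower.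

On paper, the cyanomethyl member's reaction forwards and the acetoxy member's backwards add up to an exchange, whose energy is the cyanomethyl member's reaction energy less the acetoxy member's.

From B3LYP-D3(BJ)/def2-SVP to B3LYP-D3(BJ)/def2-TZVP, +7.0 kcal/mol is the shift of the acetoxy member's reaction energy and +6.8 kcal/mol that of the cyanomethyl member's; the difference was +2.9 kcal/mol and becomes +2.7 kcal/mol: a change of 0.2 kcal/mol.

Within the class (286 counted pairs from 353 reactions), one reaction energy shifts by 7.1 kcal/mol and a pair's difference by 0.6 kcal/mol (median sizes); in eight pairs out of ten the difference changes by 1.1 kcal/mol at most; a lower member can be named at B3LYP-D3(BJ)/def2-SVP in 195 pairs: at B3LYP-D3(BJ)/def2-TZVP the same member is lower in 176, the other in none, and the call is too close in 19; this pair is part of that count.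

In the case of one more pair from this class, carry the difference at B3LYP-D3(BJ)/def2-SVP over unchanged; eight times out of ten the difference at B3LYP-D3(BJ)/def2-TZVP lies within 1.1 kcal/mol of that; the lower member stays the lower in 176 of 195 pairs that can be ranked; single reaction energies are shifted at least twice as much, 7.1 kcal/mol against 0.6 kcal/mol in the median; the 1.1 kcal/mol reflects how the differences scatter, not how accurate either level is.

For this pair the rule is off by 0.2 kcal/mol, a miss within the 1.1 kcal/mol that covers eight pairs in ten; at B3LYP-D3(BJ)/def2-SVP as at B3LYP-D3(BJ)/def2-TZVP, the lower reaction energy belongs to the acetoxy member.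

How often such an estimate holds was counted on some computed cases of the class; for further cases it may hold less often.

For steps of this kind the more reliable ωB97M-V/def2-TZVP puts the reaction energy about 12 kcal/mol lower than B3LYP-D3(BJ)/def2-TZVP does.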